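Notes to self, drawing first: `CO[C:4]1=[CH:8][C@H:3](c2ccccc2)[O:9][C:7](=O)[CH2:1]1>>CO[C:4](/[CH:8]=[CH:3]/c1ccccc1)=[CH2:1].O=[C:7]=[O:9]`. The ring of the reactant has six members. C4 carries the methoxy group and is double-bonded to C8. C3 carries the phenyl group and is bonded to the ring oxygen O9. C7 is the carbonyl carbon, bonded to O9 and to the methylene carbon C1, and C1 is bonded to C4. Two bonds break, C1-C7 and C3-O9. C1-C4 rises to a double bond, C8-C3 rises to a double bond, C7-O9 rises to a double bond, and C4-C8 drops to a single bond. C7 leaves with O9 and the carbonyl oxygen as carbon dioxide.

The step drawn here, read from left to right, is a retro-hetero-Diels-Alder loss of carbon dioxide from a 3,6-dihydro-2-pyranone to a diene.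

From the structures one would expect C3-O9 to go first. The forecaster reasoned that stretching C3-O9 would build positive character on C3. The phenyl group could delocalize that charge. The methoxy group on C4 should feed in electron density too, through C8. C1-C7 was thought to gain nothing from this polarization. It should lag, and carbon dioxide should leave only once C3-O9 was largely gone. The forecaster reasoned that breaking two sigma bonds would set the barrier, and that the donor groups would lower it. The forecaster pictured a transition state roughly midway. The path should run as one continuous stage through it, with no intermediate.

Now the path. Unless something else is named, an energy here is an electronic energy at B3LYP-D3(BJ)/def2-SVP in the gas phase, and a barrier is counted from the minimum at the reactant end of the path. Bond orders are Wiberg bond orders in the IAO basis. The two bonds to watch are C1-C7 and C3-O9. 2% into the stretch of the path in which the bonds change, the electronic energy at B3LYP-D3(BJ)/def2-SVP in the gas phase stands at 8.6 kcal/mol above the minimum at the reactant end of the path; C1-C7 is 1.52 Å long (bond order 0.94), C3-O9 is 1.56 Å long (0.81).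

Where does the transition state lie? The transition state lies at 44% of the stretch of the path in which the bonds change. The same two bonds again: 44% into the stretch of the path in which the bonds change, the electronic energy at B3LYP-D3(BJ)/def2-SVP in the gas phase stands at 20.8 kcal/mol above the minimum at the reactant end of the path; C1-C7 is 1.64 Å long (bond order 0.78), C3-O9 is 2.16 Å long (0.28). At the transition state, C1-C7 is less advanced than C3-O9. On its position, the blind forecast that the transition state would be central holds: the two breaking bonds have made 44% of their change in bond order at the transition state, on average: by that measure (under 40% early, over 60% late) it is central; where it lies on the way, in per cent of the stretch, is another measure.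

How high is that climb? The calculation puts it at a 26.4 kcal/mol barrier in electronic energy above the minimum at the reactant end of the path at ωB97M-V/def2-TZVP//B3LYP-D3(BJ)/def2-SVP in the gas phase. Beside it stands a 20.8 kcal/mol barrier in electronic energy above the minimum at the reactant end of the path at B3LYP-D3(BJ)/def2-SVP in the gas phase. The blind forecast of 35.0 kcal/mol for the barrier in electronic energy above the minimum at the reactant end of the path at B3LYP-D3(BJ)/def2-SVP in the gas phase was 14.2 kcal/mol too high.

Do C1-C7 and C3-O9 change together or one after the other? The blind forecast that C3-O9 would change before C1-C7 along the path holds: along the path C3-O9 changes before C1-C7. In numbers, C3-O9 is half changed at 31% of the stretch of the path in which the bonds change, and C1-C7 is half changed at 69% of that stretch. For the profile as a whole, the blind forecast that the path would run in one stage holds: the path has a single stage.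

Now C1-C7 and C3-O9 once more. 98% into the stretch of the path in which the bonds change, the electronic energy at B3LYP-D3(BJ)/def2-SVP in the gas phase stands at 4.9 kcal/mol above the minimum at the reactant end of the path; C1-C7 is 2.38 Å long (bond order 0.10), C3-O9 is 2.58 Å long (0.02). The point at 98% of that stretch is not the path's end: its energy stands 14.4 kcal/mol above the minimum at the product end of the path. The step closes with a reaction energy in electronic energy between the minima at the two ends of the path at B3LYP-D3(BJ)/def2-SVP in the gas phase that comes to -9.5 kcal/mol.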